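On seeing `CC(C)(C)[C:7](/[CH:2]=[N:3]/C)=[C:6](\C)[CH3:5]>>CC(C)(C)/[C:7](=[CH:2]/[NH:3]C)[C:6](C)=[CH2:5]`, the forecaster pictured a hydrogen walking along a conjugated chain. As drawn, from left to right, this step is a [1,5] sigmatropic shift of hydrogen from a methyl group, cis to the imine carbon and facing the lone pair of nitrogen, to the nitrogen of a 1-azadiene, giving a dienamine.

On the left side H5 sits on the methyl carbon C5, and C5 is joined to C6. C6 is double-bonded to C7. C7 carries a tert-butyl group and is joined to C2, and C2 is double-bonded to N3, which carries a methyl group. A second methyl group stands on C6. On the right side the former H5 sits on N3, and C5 is a terminal methylene carbon. So H5-N3 forms and H5-C5 breaks in the same step. C5-C6 and C7-C2 each rise to a double bond, while C6-C7 and C2-N3 each drop to a single bond.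

From a drawing like this, one would ask two things: how high the barrier should be, and where the hydrogen should stand at the top. The forecaster reasoned that a hydrogen moving between the ends of an all-carbon chain would pay a price in energy, because it would have to bridge them in an awkward arrangement. The forecaster argued that nitrogen at the receiving end should ease this, since its lone pair would steady the new bond. It reasoned that the imine part would also be a better taker of hydrogen than a carbon end. The forecaster thought that the tert-butyl group on C7 and the methyl group on C6 would hold C5 and N3 close to each other, which would favour the cyclic arrangement. The forecaster concluded that the barrier would lie below that of a carbon analogue. The forecaster pictured a central transition state with the hydrogen roughly midway between C5 and N3. Both bonds to H5 should be stretched there, the bond to C5 a little more than the bond to N3.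

Now the computed path. What follows is free energy (low modes after Grimme, 1 atm) at ωB97M-V/def2-TZVP on geometries from B3LYP-D3(BJ)/def2-SVP in the gas phase, with each barrier counted from the minimum at the reactant end of the path, wherever nothing else is named. Getting from `C/N=C/C(=C(C)C)C(C)(C)C` over the top takes a barrier that comes to 25.0 kcal/mol above the minimum at the reactant end of the path, in free energy (low modes after Grimme, 1 atm) at ωB97M-V/def2-TZVP//B3LYP-D3(BJ)/def2-SVP in the gas phase. The blind forecast of 31.0 kcal/mol for the barrier in free energy (low modes after Grimme, 1 atm) above the minimum at the reactant end of the path at ωB97M-V/def2-TZVP//B3LYP-D3(BJ)/def2-SVP in the gas phase proved 6.0 kcal/mol too high. Between `C/N=C/C(=C(C)C)C(C)(C)C` and `C=C(C)/C(=C\NC)C(C)(C)C` the balance is a -0.3 kcal/mol reaction energy between the minima at the two ends of the path, in free energy (low modes after Grimme, 1 atm) at ωB97M-V/def2-TZVP//B3LYP-D3(BJ)/def2-SVP in the gas phase.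

As a chemist I want to see the hydrogen in flight. The bond it leaves shows H5-C5 at 1.10 Å at the reactant end of the path and then H5-C5 at 1.38 Å at the transition state. The forecast of 1.38 Å for H5-C5 proved exactly right, which counts as a hit. The bond it is making ends up as H5-N3 at 1.02 Å at the product end of the path, and the optimised transition state has H5-N3 at 1.31 Å at the transition state. The forecast of 1.32 Å for H5-N3 proved 0.01 Å too long, which counts as a hit.

The rest of the molecule comes next, through its charges and bond orders. Charges are IAO charges and bond orders are Wiberg bond orders in the IAO basis, at B3LYP-D3(BJ)/def2-SVP. The moving hydrogen shows a charge of 0.14 e on H5 at the reactant end of the path and a charge of 0.21 e on H5 at the transition state. The carbon it leaves shows a charge of -0.38 e on C5 at the reactant end of the path and a charge of -0.46 e on C5 at the transition state. Along the path the bonds change in one stage. Along the chain, the two bonds drawn single in `C/N=C/C(=C(C)C)C(C)(C)C` show a bond order of 1.32 for C5-C6 at the transition state and a bond order of 1.33 for C7-C2. The two drawn double there show a bond order of 1.42 for C6-C7 and a bond order of 1.53 for C2-N3.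

That leaves the two bonds to the hydrogen. Counting their progress, H5-C5 has made 54% of its change in bond order, and H5-N3 has made 50% of its change in bond order. The two forming and breaking bonds have made 52% of their change in bond order on average. The blind forecast that the transition state would be central holds: this is a central transition state.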